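`CC/[C:8]([CH3:2])=[CH:6]/[CH:4]=[O:5]>>CC[C:8](=[CH2:2])/[CH:6]=[CH:4]\[OH:5]`

`FC(F)(F)c1cccc(/[C:8]([CH3:2])=[CH:6]/[CH:4]=[O:5])c1>>FC(F)(F)c1cccc([C:8](=[CH2:2])/[CH:6]=[CH:4]\[OH:5])c1`

The two reactions drawn here belong to one class: read from left to right, each is a [1,5] sigmatropic shift of hydrogen from a methyl group, cis to the carbonyl group, to the oxygen of an enone or enal, giving a dienol.

Notes to self: what stays the same in the ethyl member and the 3-(trifluoromethyl)phenyl member is the reacting chain, C2, C8, C6, C4 and O5, plus the hydrogen H2. Each starting molecule is an enal. C4 is the aldehyde carbon, with O5 as its carbonyl oxygen, and it is bonded to C6. C6 is double-bonded to C8, and C8 carries the methyl carbon C2, which holds H2. The drawn changes are identical in both members. H2-C2 breaks and H2-O5 forms. Along the chain, C2-C8 rises to a double bond, C8-C6 drops to a single bond, C6-C4 rises to a double bond and C4-O5 drops to a single bond.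

One group is changed: the second substituent on C8. In the ethyl member it is an ethyl group, attached through its methylene carbon. In the 3-(trifluoromethyl)phenyl member it is a phenyl ring, attached through a ring carbon, with a trifluoromethyl group meta to that carbon. The varied group therefore stands directly on C8, an atom of the reacting chain and the neighbour of C2, the carbon that gives up H2. No bond inside the group is drawn as changing.

The products are dienols: C2 is now a terminal methylene carbon double-bonded to C8, C6 is double-bonded to C4, and O5 is a hydroxyl oxygen on C4 holding H2.

The numbers compared are electronic energies at B3LYP-D3(BJ)/def2-SVP; the geometries come from the gas phase for both media; for either member a barrier is the height above the reactant at its lowest located minimum; a gap is called only where it is larger than 1.0 kcal/mol.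

In the gas phase one finds a barrier of 27.8 kcal/mol for the ethyl member and of 26.2 kcal/mol for the 3-(trifluoromethyl)phenyl member, a gap of 1.6 kcal/mol with the 3-(trifluoromethyl)phenyl member as the lower.

The ethyl member's barrier stands at 28.9 kcal/mol and the 3-(trifluoromethyl)phenyl member's at 27.4 kcal/mol in a conductor-like polarizable continuum model of acetonitrile, a gap of 1.5 kcal/mol with the 3-(trifluoromethyl)phenyl member as the lower.

The ethyl member's barrier moves by +1.1 kcal/mol from the gas phase to the conductor-like model of acetonitrile, the 3-(trifluoromethyl)phenyl member's by +1.2 kcal/mol; the gap, the 3-(trifluoromethyl)phenyl member's barrier less the ethyl member's, goes from -1.6 kcal/mol to -1.5 kcal/mol: a move of 0.1 kcal/mol.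

Across 75 counted pairs of 67 reactions in this class, a single barrier moves by a median of 1.1 kcal/mol, the gap of a pair by a median of 0.1 kcal/mol, signs left aside; eight of ten gaps keep within 0.3 kcal/mol; the order that is called in the gas phase, in 28 pairs, stands in the conductor-like model of acetonitrile in 23, is turned round in none and is too close to call in 5; this pair is among those counted.

Turning to a further pair of the class, carry the gap over from the gas phase to the conductor-like model of acetonitrile unchanged and allow 0.3 kcal/mol, which covers eight cases of ten; against a gap's 0.1 kcal/mol, a barrier's own median move is 1.1 kcal/mol: twice as much or more; what is counted is how the change of medium carries through a pair, not the error of the continuum model.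

For this pair the gap's move is 0.1 kcal/mol: within the 0.3 kcal/mol of eight in ten; and the order stands: the lower barrier is the 3-(trifluoromethyl)phenyl member's in the gas phase and in the conductor-like model of acetonitrile.

How often such an estimate holds was counted on some computed cases of the class; for further cases it may hold less often.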